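Two new bonds have to be made in `c1ccc([N+:8](=[CH2:6])[O-:2])cc1.C[C:5]#[C:4]C=O>>C[C:5]1=[C:4](C=O)[CH2:6][N:8](c2ccccc2)[O:2]1`: C6-C4 and O2-C5. Besides these, C6-N8 drops to a single bond, and C4-C5 goes from a triple bond to a double bond.

The step drawn here, read from left to right, is a 1,3-dipolar cycloaddition of a nitrone to an alkyne.

Take the partners one at a time. In `[CH2:6]=[N+:8]([O-:2])c1ccccc1`, N8 carries a formal positive charge and the phenyl ring. It is bonded to O2, which carries a formal negative charge, and doubly bonded to the methylene carbon C6. In `C[C:5]#[C:4]C=O`, C4 and C5 are the two ends of the triple bond: C4 bears the aldehyde group and C5 the methyl group. The new bonds therefore join the methylene carbon C6 to the aldehyde-bearing carbon C4, and the oxygen O2 to the methyl-bearing carbon C5.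

The product `C[C:5]1=[C:4](C=O)[CH2:6][N:8](c2ccccc2)[O:2]1` holds a ring of five atoms. Going round it from the oxygen, one meets O2, N8, C6, C4 and C5. The phenyl ring stays on N8, and the aldehyde and methyl groups stay on the carbons of the new ring double bond. The formal charges on N8 and O2 are gone from the drawing of the product, and O2 is now bonded to both N8 and C5.

Energies are given in electronic energy at B3LYP-D3(BJ)/def2-SVP in the gas phase and a barrier is counted from the complex of the two partners, unless something else is named. The bond orders are of Wiberg's kind, in the IAO basis.

How far apart do C6 and C4 stand, and O2 and C5, near the start of the stretch in which the bonds change, and what is the energy there? 1% of the way along the stretch of the path in which the bonds change, the electronic energy at B3LYP-D3(BJ)/def2-SVP in the gas phase lies 6.3 kcal/mol above the complex of the two partners; C6-C4 measures 2.80 Å (bond order 0.04), O2-C5 measures 2.48 Å (0.07).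

Where does the transition state lie? The transition state comes at 35% of the stretch of the path in which the bonds change.

How high is it? The calculation gives a barrier that comes to 13.2 kcal/mol above the complex of the two partners, in electronic energy at B3LYP-D3(BJ)/def2-SVP in the gas phase. Beside it stands a barrier that comes to 14.1 kcal/mol above the complex of the two partners, in electronic energy at ωB97M-V/def2-TZVP//B3LYP-D3(BJ)/def2-SVP in the gas phase.

Is this transition state early or late? Judged by how far the bond changes have come at the transition state, 29% on average (under 40% early, over 60% late), the transition state is early; the per cent of the stretch says where it lies on the way, which is another measure.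

The path runs in one stage.

The atoms to read at the saddle point are C6, C4, O2 and C5. 35% of the way along the stretch of the path in which the bonds change, the electronic energy at B3LYP-D3(BJ)/def2-SVP in the gas phase lies 13.2 kcal/mol above the complex of the two partners; C6-C4 measures 2.31 Å (bond order 0.27), O2-C5 measures 2.01 Å (0.35).

The path goes on beyond the point at 35% of that stretch: the energy there is still 65.0 kcal/mol above the minimum at the product end of the path. As a whole, the step comes out with a reaction energy that comes to -51.8 kcal/mol between the minima at the two ends of the path, in electronic energy at B3LYP-D3(BJ)/def2-SVP in the gas phase.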